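In the step `C[C:4]#[N+:7][CH-:6]/[CH:10]=[C:3](/C#N)[CH3:8]>>C/[CH:4]=[N:7]/[CH:6]=[CH:10]\[C:3](C#N)=[CH2:8]`, the bond H8-C4 forms and the bond H8-C8 breaks. As drawn, from left to right, this step is a [1,6] shift of hydrogen from a methyl group, cis to the dipole on the far carbon of the vinyl group, to the nitrile carbon of a C-vinyl nitrile ylide, giving a 2-azatriene. H8 starts on C8, the methyl carbon attached to C3, and ends on C4, the carbon that carries the other methyl group. The chain that links these two carbons runs from C8 through C3, C10, C6 and N7 to C4, and the cyano group stays on C3. The reactant is drawn with a formal positive charge on N7 and a formal negative charge on C6, whereas the product is drawn with no formal charges. Along the chain, C8-C3 rises to a double bond, C3-C10 drops to a single bond and C10-C6 rises to a double bond. N7-C4 is drawn triple in the reactant and double in the product.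

How high is the saddle point between these two structures? Which number belongs to which kind of energy, and what does the choice of standard state do to it?

A barrier needs a stated convention: the level is ωB97M-V/def2-TZVP//B3LYP-D3(BJ)/def2-SVP in the gas phase, the energies are given in electronic energy and a barrier is counted from the minimum at the reactant end of the path, unless something else is named. For this hydrogen transfer, the calculation finds a 13.3 kcal/mol barrier at ωB97M-V/def2-TZVP//B3LYP-D3(BJ)/def2-SVP in the gas phase, in electronic energy, above the minimum at the reactant end of the path. Vibrations enter next, and with zero-point energy the step has an 11.1 kcal/mol barrier at ωB97M-V/def2-TZVP//B3LYP-D3(BJ)/def2-SVP in the gas phase, in electronic energy with zero-point energy, above the minimum at the reactant end of the path. Going from electronic energy to electronic energy with zero-point energy at B3LYP-D3(BJ)/def2-SVP in the gas phase lowers the barrier, counted from the minimum at the reactant end of the path, by 2.2 kcal/mol. The thermal terms then give the step a 10.1 kcal/mol barrier at ωB97M-V/def2-TZVP//B3LYP-D3(BJ)/def2-SVP in the gas phase, in enthalpy, above the minimum at the reactant end of the path. Going from electronic energy to enthalpy at B3LYP-D3(BJ)/def2-SVP in the gas phase lowers the barrier, counted from the minimum at the reactant end of the path, by 3.2 kcal/mol. The harmonic treatment of the free energy yields a 12.8 kcal/mol barrier at ωB97M-V/def2-TZVP//B3LYP-D3(BJ)/def2-SVP in the gas phase, in free energy (harmonic, 1 atm), above the minimum at the reactant end of the path. Going from electronic energy to free energy (harmonic, 1 atm) at B3LYP-D3(BJ)/def2-SVP in the gas phase moves the barrier, counted from the minimum at the reactant end of the path, by 0.5 kcal/mol: the two values count as about the same. A separate treatment of the low modes yields a 12.2 kcal/mol barrier at ωB97M-V/def2-TZVP//B3LYP-D3(BJ)/def2-SVP in the gas phase, in free energy (low modes after Grimme, 1 atm), above the minimum at the reactant end of the path.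

The standard state of a free energy for a dissolved species is the reference concentration at which that species is taken to be present. With that reference, the harmonic treatment gives a 12.8 kcal/mol barrier at ωB97M-V/def2-TZVP//B3LYP-D3(BJ)/def2-SVP in the gas phase, in free energy (harmonic, 1 M), above the minimum at the reactant end of the path. The low-mode treatment gives a 12.2 kcal/mol barrier at ωB97M-V/def2-TZVP//B3LYP-D3(BJ)/def2-SVP in the gas phase, in free energy (low modes after Grimme, 1 M), above the minimum at the reactant end of the path.

The path ends at the product `[CH2:8]=[C:3](C#N)/[CH:10]=[CH:6]\[N:7]=[CH:4]\C`, with the former H8 on C4. The step shows a -24.9 kcal/mol reaction energy at ωB97M-V/def2-TZVP//B3LYP-D3(BJ)/def2-SVP in the gas phase, in electronic energy, between the minima at the two ends of the path. The step also shows a -18.8 kcal/mol reaction energy at B3LYP-D3(BJ)/def2-SVP in the gas phase, in electronic energy, between the minima at the two ends of the path.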